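`C[c:7]1[n:4][n:3][cH:6][n:9][n:11]1.[CH:2]#[CH:5]>>C[C@@:7]12[N:4]=[N:3][C@@H:6]([N:9]=[N:11]1)[CH:5]=[CH:2]2`

`C[c:7]1[n:4][n:3][cH:6][n:9][n:11]1.C1CC1[C:5]#[CH:2]>>C[C@@:7]12[N:4]=[N:3][C@@H:6]([N:9]=[N:11]1)[C:5](C1CC1)=[CH:2]2`

Read from left to right, both reactions drawn here are of one class: each is a Diels-Alder reaction of an azine with an alkyne.

The hydrogen member and the cyclopropyl member share one azine: a six-membered ring of the atoms C7, N4, N3, C6, N9 and N11, four nitrogens and two carbons, with a methyl group on C7 and a hydrogen on C6. The two ring carbons stand opposite each other, with two nitrogens between them on either side. The partner in each reaction is an alkyne with the triple bond C2-C5, and C2 carries a hydrogen in both. Two bonds form, C7-C2 and C6-C5, so the alkyne spans the azine ring from C7 to C6. In the ring, C7-N4, C7-N11, N3-C6 and N9-C6 drop to single bonds, N4-N3 and N11-N9 rise to double bonds, and C2-C5 drops to a double bond. No atom leaves in either reaction. The one group that differs stands on C5: a hydrogen in the hydrogen member, a cyclopropyl group in the cyclopropyl member. C5 is itself a reacting atom, the alkyne carbon that gains the bond to C6. Each product is a bicycle with C7 and C6 as bridgeheads, joined by three bridges of two atoms each: N4 and N3, N11 and N9, C2 and C5.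

A gap is called only where it is larger than 1.0 kcal/mol; every barrier below is computed at B3LYP-D3(BJ)/def2-SVP in the gas phase; the geometries come from B3LYP-D3(BJ)/def2-SVP for both kinds of energy, the harmonic frequencies from the same level; both members' barriers are counted from the separated molecules; the free energies are for 298.15 K, each molecule taken as an ideal gas at 1 atm; two freely moving molecules have become one body at the saddle point, which trades translation and rotation for vibration, and the free energy counts this trade where the electronic energy does not.

In electronic energy the barrier is 14.2 kcal/mol for the hydrogen member and 13.0 kcal/mol for the cyclopropyl member: the two lie 1.2 kcal/mol apart, and the cyclopropyl member has the lower barrier.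

In free energy one finds a barrier of 27.7 kcal/mol for the hydrogen member and of 27.4 kcal/mol for the cyclopropyl member: the two lie 0.3 kcal/mol apart, too close to call.

Going from electronic energy to free energy, the barrier of the hydrogen member moves by +13.5 kcal/mol, that of the cyclopropyl member by +14.4 kcal/mol; the cyclopropyl member's barrier less the hydrogen member's makes a gap of -1.2 kcal/mol before the change and of -0.3 kcal/mol after, a move of 0.9 kcal/mol.

Among 150 counted pairs that 119 reactions of the class form, 13.5 kcal/mol is the median size of a barrier's move and 1.1 kcal/mol that of a gap's; eight of ten gaps move by 1.7 kcal/mol or less; taken over the 74 pairs whose gap is called in electronic energy: the same order in free energy in 43, the other order in 1, too close to call in 30; this pair is one of those counted.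

For a further pair of this class, the gap in electronic energy carries over to free energy as it is, within 1.7 kcal/mol in eight cases of ten; the barriers themselves move at least twice as far: 13.5 kcal/mol in the median against 1.1 kcal/mol; these numbers leave aside how near the harmonic treatment comes to the truth.

Worked on this pair: a move of 0.9 kcal/mol, within the allowance of 1.7 kcal/mol; the order of the two is called in electronic energy and too close to call in free energy.

How often such an estimate holds was counted on some computed cases of the class; for further cases it may hold less often.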